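Start with what has to change in `CO[C@H:7]1[CH:6]=[C:2](c2ccncc2)[C:9]1=O>>CO/[CH:7]=[CH:6]\[C:2](c1ccncc1)=[C:9]=O`. One bond breaks, C9-C7, the ring bond between the carbonyl carbon and the carbon that carries the methoxy group, and no new connection between atoms forms. That opens the four-membered ring of the starting material. Around the break the drawing rearranges: C6-C7 rises to a double bond, C9-C2 rises to a double bond, and C2-C6 drops to a single bond. The pyridine ring stays on C2 and the methoxy group stays on C7 in both drawings.

The step drawn here, read from left to right, is an electrocyclic ring opening of a cyclobutenone to a vinylketene.

Three questions come to mind when someone hands me a barrier for this step. How high is the climb? How much of that figure depends on the method used? And what happens to it when a solvent is put around the molecule?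

Every barrier comes with its bookkeeping. For what comes next, unless the sentence names something else, read every energy as electronic energy at ωB97M-V/def2-TZVP on geometries from B3LYP-D3(BJ)/def2-SVP in the gas phase and every barrier as measured from the reactant at its lowest located minimum. On that footing, the calculation arrives at a 36.5 kcal/mol barrier at ωB97M-V/def2-TZVP//B3LYP-D3(BJ)/def2-SVP in the gas phase, in electronic energy, above the reactant at its lowest located minimum.

Next comes the method. Side by side, with the saddle point and the minima on both sides kept as optimised at B3LYP-D3(BJ)/def2-SVP, the barrier in electronic energy above the reactant at its lowest located minimum in the gas phase comes to 31.6 kcal/mol at B3LYP-D3(BJ)/def2-SVP, 30.9 kcal/mol at B3LYP-D3(BJ)/def2-TZVP, 36.1 kcal/mol at M06-2X/6-31G(d), 37.2 kcal/mol at ωB97X-D/def2-SVP and 36.5 kcal/mol at ωB97M-V/def2-TZVP. Each of those values can be read against the one from the method that produced the geometries. Going through them one at a time, set against B3LYP-D3(BJ)/def2-SVP, B3LYP-D3(BJ)/def2-TZVP//B3LYP-D3(BJ)/def2-SVP moves the barrier, counted from the reactant at its lowest located minimum, by 0.7 kcal/mol: the two values count as about the same; both barriers are in electronic energy in the gas phase. Next in line, set against B3LYP-D3(BJ)/def2-SVP, M06-2X/6-31G(d)//B3LYP-D3(BJ)/def2-SVP raises the barrier, counted from the reactant at its lowest located minimum, by 4.5 kcal/mol; both barriers are in electronic energy in the gas phase. For the last comparison, set against B3LYP-D3(BJ)/def2-SVP, ωB97X-D/def2-SVP//B3LYP-D3(BJ)/def2-SVP raises the barrier, counted from the reactant at its lowest located minimum, by 5.6 kcal/mol; both barriers are in electronic energy in the gas phase.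

That leaves the solvent, the thing I actually choose when I set up a reaction. Two solvents went into the calculation, each with two continuum models. Starting with the first solvent, the barrier, counted from the reactant at its lowest located minimum, moves by 0.4 kcal/mol on the way from the gas phase into a conductor-like polarizable continuum model of acetonitrile, at B3LYP-D3(BJ)/def2-SVP, in electronic energy: the two values count as about the same. With its other model, the barrier, counted from the reactant at its lowest located minimum, moves by 0.8 kcal/mol on the way from the gas phase into the SMD (solvation model based on density) continuum model of acetonitrile, at B3LYP-D3(BJ)/def2-SVP, in electronic energy: the two values count as about the same. Moving to the second solvent, the barrier, counted from the reactant at its lowest located minimum, moves by 0.2 kcal/mol on the way from the gas phase into a conductor-like polarizable continuum model of toluene, at B3LYP-D3(BJ)/def2-SVP, in electronic energy: the two values count as about the same. With its other model, the barrier, counted from the reactant at its lowest located minimum, moves by 0.8 kcal/mol on the way from the gas phase into the SMD (solvation model based on density) continuum model of toluene, at B3LYP-D3(BJ)/def2-SVP, in electronic energy: the two values count as about the same.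

Where does the step lead once the ring is open? The ring opening shows a reaction energy of -3.6 kcal/mol at B3LYP-D3(BJ)/def2-SVP in the gas phase, in electronic energy, between the minima at the two ends of the path. The step also shows a reaction energy of -0.8 kcal/mol at ωB97M-V/def2-TZVP//B3LYP-D3(BJ)/def2-SVP in the gas phase, in electronic energy, between the minima at the two ends of the path.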